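`CC(C)(C)[N+:3](=[CH2:8])[O-:4].N#C[C:5](C#N)=[CH2:1]`

Ring to watch: five atoms, C8, N3, O4, C1 and C5, three of them from one molecule and two from the other. The step as drawn: `CC(C)(C)[N+:3](=[CH2:8])[O-:4].N#C[C:5](C#N)=[CH2:1]>>CC(C)(C)[N:3]1[CH2:8][C:5](C#N)(C#N)[CH2:1][O:4]1`. As drawn, from left to right, this step is a 1,3-dipolar cycloaddition of a nitrone to an alkene.

Left side, two separate molecules. The nitrone is `[CH2:8]=[N+:3]([O-:4])C(C)(C)C`: N3 carries a formal plus charge and a tert-butyl group, O4 carries a formal minus charge, and N3 is double-bonded to C8, a methylene end. The alkene is `[CH2:1]=[C:5](C#N)C#N`: C5 and C1 share the double bond, C1 is a methylene end, and C5 holds two cyano groups. Right side, one molecule: `CC(C)(C)[N:3]1[CH2:8][C:5](C#N)(C#N)[CH2:1][O:4]1`, a saturated five-membered ring in which nitrogen and oxygen are neighbours. Two bonds form. C8-C5 is the new bond from the nitrone's carbon to the alkene carbon with the cyano groups. O4-C1 is the new bond from the nitrone's oxygen to the alkene's methylene end. C8-N3 drops to a single bond. C5-C1 drops to a single bond as well. Neither of these two pairs of atoms comes apart. The formal charges on N3 and O4 are gone on the product side, where the drawing has no charge at all. C5 ends with four bonds to carbon, and its two cyano groups now sit on a ring atom.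

For both reaction energies the reactant side's energy is taken off the product side's: a difference between the separate, relaxed molecules of the two sides; in this class two molecules become one; energies, geometries and harmonic frequencies alike come from B3LYP-D3(BJ)/def2-SVP, gas phase; each species counts as an ideal gas at 1 atm, 298.15 K. This step's reaction energy: -25.4 kcal/mol in electronic energy, -9.1 kcal/mol in free energy; the correction is +16.3 kcal/mol. Two molecules end as one, so free motion has turned into vibration: the entropy term alone comes to +13.4 kcal/mol; zero-point energy and thermal enthalpy make up the other +2.9 kcal/mol of the correction. Class aside, over 22,021 computed steps in which two molecules become one, none larger than 28 non-hydrogen atoms, around a median of +18.1 kcal/mol, four in five of the corrections lie from +16.1 kcal/mol to +19.7 kcal/mol; so a step of no known class is estimated by its electronic reaction energy plus 18.1 kcal/mol, with 2.0 kcal/mol as the margin. That count is mostly of cycloadditions, though, and a whole class of any kind can lie outside its margin, often at about 15 kcal/mol. Narrowed to this class (493 counted steps) the median correction is +17.5 kcal/mol and four in five fall between +16.6 kcal/mol and +18.5 kcal/mol; the step told here stands under that range. The finer rule puts the reaction energy in free energy of a further step of the class at its electronic reaction energy plus 17.5 kcal/mol, margin 1.0 kcal/mol (how far that range reaches from its median); a margin here is on the correction alone, not on the reaction energy's own accuracy. On this step the coarser rule gives -7.3 kcal/mol against -9.1 kcal/mol computed: 1.8 kcal/mol apart, inside the coarser rule's margin of 2.0 kcal/mol. With the class's median instead, -25.4 kcal/mol plus 17.5 kcal/mol makes -7.9 kcal/mol, 1.2 kcal/mol away from the computed -9.1 kcal/mol, outside the class's margin of 1.0 kcal/mol; of the two the class's rule lands nearer.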